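I need two new bonds in `CCC(=O)/[CH:2]=[S+:9]/[O-:8].FC(F)(F)[C:3]#[CH:6]>>CCC(=O)[C@H:2]1[S:9][O:8][C:3](C(F)(F)F)=[CH:6]1`: C2-C6 forms and O8-C3 forms. As drawn, nothing breaks outright. C2-S9 drops to a single bond. C6-C3 goes from triple to double. Now I read the ends. The three-atom unit is C2, S9 and O8, with a plus charge on S9 and a minus charge on O8. The alkyne brings C3, which carries the trifluoromethyl group, and C6, which carries hydrogen. So O8 goes to the substituted alkyne carbon and C2 goes to the other one. The drawn product has no formal charges and holds a ring of five atoms: C2, S9, O8, C3 and C6. At the transition state the reacting atoms form a ring of five atoms, and the carbonyl group on C2 is s-trans.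

The step drawn here, read from left to right, is a 1,3-dipolar cycloaddition of a sulfine (a thiocarbonyl oxide) to an alkyne. This sulfine has two forms, and this step starts from the one with the larger group on carbon across from the oxygen; its barrier and reaction energy count from that form alone.

Three questions stay open. How high is the barrier? From where do I count it? What happens to that number when I change the level on the same geometries?

I need a convention before I take any energy. Energies are given in electronic energy at ωB97M-V/def2-TZVP//B3LYP-D3(BJ)/def2-SVP in the gas phase and a barrier is counted from the separated molecules, unless something else is named.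

I start with the plain count. For this saddle point the calculation has a barrier that comes to 20.6 kcal/mol above the separated molecules, in electronic energy at ωB97M-V/def2-TZVP//B3LYP-D3(BJ)/def2-SVP in the gas phase.

Now the starting point. The two partners can also form a complex, and that complex is a zero of its own. The same saddle point then carries a barrier that comes to 25.5 kcal/mol above the complex of the two partners, in electronic energy at ωB97M-V/def2-TZVP//B3LYP-D3(BJ)/def2-SVP in the gas phase.

I check the gap between the two zeros at the level of the geometries. Counted from the complex of the two partners the barrier in electronic energy at B3LYP-D3(BJ)/def2-SVP in the gas phase is 6.4 kcal/mol higher than counted from the separated molecules. The depth of the complex is no sharp number here: in a double-zeta basis close partners borrow each other's basis functions, and that lowers both the complex and the transition state by a few kcal/mol against the separated molecules.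

That settles the zeros, so I move on to the level of theory. On the geometries optimised at B3LYP-D3(BJ)/def2-SVP, the saddle point's and those of the minima on both sides, the barrier in electronic energy above the separated molecules in the gas phase comes to 11.5 kcal/mol at B3LYP-D3(BJ)/def2-SVP, 15.3 kcal/mol at M06-2X/6-311+G(d,p), 14.7 kcal/mol at M06-2X/6-31G(d), 11.0 kcal/mol at PBE0-D3(BJ)/def2-SVP and 20.6 kcal/mol at ωB97M-V/def2-TZVP.

I take the shifts one at a time. Set against B3LYP-D3(BJ)/def2-SVP, M06-2X/6-311+G(d,p)//B3LYP-D3(BJ)/def2-SVP raises the barrier, counted from the separated molecules, by 3.8 kcal/mol; both barriers are in electronic energy in the gas phase. Next, set against B3LYP-D3(BJ)/def2-SVP, M06-2X/6-31G(d)//B3LYP-D3(BJ)/def2-SVP raises the barrier, counted from the separated molecules, by 3.2 kcal/mol; both barriers are in electronic energy in the gas phase. Then, set against B3LYP-D3(BJ)/def2-SVP, PBE0-D3(BJ)/def2-SVP//B3LYP-D3(BJ)/def2-SVP moves the barrier, counted from the separated molecules, by 0.5 kcal/mol: the two values count as about the same; both barriers are in electronic energy in the gas phase.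

One thing remains: where the step leads. I go to the ring at the end of the path.

The step has a reaction energy of -50.1 kcal/mol between the minima at the two ends of the path, in electronic energy at ωB97M-V/def2-TZVP//B3LYP-D3(BJ)/def2-SVP in the gas phase.

It also has a reaction energy of -59.5 kcal/mol between the minima at the two ends of the path, in electronic energy at B3LYP-D3(BJ)/def2-SVP in the gas phase.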